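Start at the reactant end, with nothing taken on trust beyond the drawing. The reactant is `[H]/[N:2]=[C:4](\N)C[C:1](C)(C)[CH2:3][CH3:8]`, an open chain. N2 is doubly bonded to C4, which also bears an amino group and a methylene link to C1. C1 carries two methyl groups and the ethyl arm made of C3 and C8, and H8 is one of the hydrogens on C8. The products are `C[C:1]1(C)C[C:4]1(N)[NH2:2]`, which holds a three-membered carbon ring, and `[CH2:8]=[CH2:3]`.

What has to change to get from one drawing to the other? C1-C4 forms and closes the small ring. N2-H8 forms. C1-C3 breaks, and C8-H8 breaks. C3-C8 rises to a double bond in the departing fragment, and C4-N2 drops to a single bond. The reacting atoms N2, C4, C1, C3, C8 and H8 make up a ring of six atoms at the transition state.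

The drawings leave several things open. Do the four bonds that are made and broken change together, or one after the other? Where on the path does the transition state lie? How high is the barrier?

Two conventions are needed to read any number: by bond order is meant the Wiberg bond order in the IAO basis, and energies are given in electronic energy at B3LYP-D3(BJ)/def2-SVP in the gas phase, unless something else is named, and a barrier is counted from the minimum at the reactant end of the path.

The hydrogen is the thing to watch to begin with. Where does H8 stand between C8 and N2, and what do the two bonds at C1 look like at that moment? In the calculation, 25% into the stretch of the path in which the bonds change, the electronic energy at B3LYP-D3(BJ)/def2-SVP in the gas phase stands at 82.1 kcal/mol above the minimum at the reactant end of the path; C1-C4 is 2.30 Å long (bond order 0.11), N2-H8 is 1.27 Å long (0.46), C1-C3 is 2.14 Å long (0.67), C8-H8 is 1.50 Å long (0.44).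

Is the top of the path near this point? On the computed path, the transition state lies at 39% of the stretch of the path in which the bonds change. A sceptic wants to know how the hydrogen transfer itself is timed, and along the path C8-H8 and N2-H8 change together.

Now turn to the ring closure. What has become of the distance between C1 and C4 once ethene is leaving? Further toward the product end, 75% into the stretch of the path in which the bonds change, the electronic energy at B3LYP-D3(BJ)/def2-SVP in the gas phase stands at 80.4 kcal/mol above the minimum at the reactant end of the path; C1-C4 is 2.03 Å long (bond order 0.53), N2-H8 is 1.02 Å long (0.89), C1-C3 is 2.66 Å long (0.09), C8-H8 is 2.38 Å long (0.02).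

That leaves the question of sequence for the new carbon-carbon bond. For the hydrogen transfer and the ring closure, along the path C1-C4 lags behind N2-H8. For the two bonds at C1, along the path C1-C3 changes before C1-C4.

What remains is the height of the climb. The path's own geometry level yields a barrier in electronic energy above the minimum at the reactant end of the path at B3LYP-D3(BJ)/def2-SVP in the gas phase that comes to 88.5 kcal/mol. Does a second energy evaluation on the same geometries put the figure elsewhere? It returns a barrier in electronic energy above the minimum at the reactant end of the path at ωB97M-V/def2-TZVP//B3LYP-D3(BJ)/def2-SVP in the gas phase that comes to 97.9 kcal/mol.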